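In `[H]/N=[CH:2]/[C:1](N)=[C:3](C)C>>C[CH:3](C)[C:1](N)=[C:2]=N`, the bond to be made is C3-H2 and the bond to be broken is C2-H2. The class of this step gathers steps that start from one molecule, drawn from a public data set and recomputed alike, in each of which, as here, a carbon-hydrogen bond forms, a carbon-hydrogen bond breaks, a carbon-carbon single bond becomes a double bond and a carbon-carbon double bond becomes a single bond. The sorting looks at the changing bonds and at which of them share an atom, at nothing beyond in the molecule; the members hold up to 8 non-hydrogen atoms. The reactant is neutral and acyclic, and its two double bonds, one carbon-nitrogen and one carbon-carbon, are joined through the single bond C1-C2. C2 is an imine carbon: it bears H2 and is doubly bonded to a nitrogen that carries one hydrogen of its own. C1 bears an amino group and holds the double bond to C3. C3 bears two methyl groups and no hydrogen. H2 passes from C2 to C3, the two ends of the three-carbon chain, across C1. In the same step C1-C2 rises to a double bond and C1-C3 drops to a single bond. The reacting atoms C1, C2, C3 and H2 form a ring of four atoms at the saddle point. The product is a ketenimine: C2 bears no hydrogen and stands between two double bonds, and C3, now saturated, bears the former H2 beside its two methyl groups. On geometries from B3LYP-D3(BJ)/def2-SVP throughout: electronic energies in the gas phase, with barriers from the minimum at the reactant end of the path. From B3LYP/def2-SVP to B3LYP-D3(BJ)/def2-SVP this step's barrier goes from 71.6 kcal/mol to 71.8 kcal/mol: by +0.2 kcal/mol. Its class, 194 steps computed alike, has a median of -0.1 kcal/mol for that change, with eight of ten from -0.6 kcal/mol to +0.3 kcal/mol: this step lies inside that span. In the median the class hardly moves, by -0.1 kcal/mol: what matters is the allowance; what carries over to a next step computed alike is the barrier at B3LYP/def2-SVP plus the class's median, with an allowance of 0.5 kcal/mol, as an estimate of the barrier at B3LYP-D3(BJ)/def2-SVP: of the steps counted, eight of ten or more bear that out. Taken as it is, this step's barrier at B3LYP/def2-SVP misses the one at B3LYP-D3(BJ)/def2-SVP by 0.2 kcal/mol; with the median added the sum reads 71.5 kcal/mol and misses by 0.3 kcal/mol: within the allowance; on this step the median added makes the miss larger, not smaller. This step is itself among the 194 steps counted.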